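In `O=c1o[cH:7][cH:6][cH:9][cH:3]1.C/[CH:1]=[CH:4]/C(F)(F)F>>C[C@H:1]1[C@H:3]2C(=O)O[C@H:7]([CH:6]=[CH:9]2)[C@@H:4]1C(F)(F)F`, the bonds to be made are C3-C1 and C7-C4. As drawn, from left to right, this step is a Diels-Alder reaction of a 2-pyrone with an alkene. The pyrone is a six-membered ring of five carbons and one oxygen, drawn with double bonds at C3-C9 and C6-C7 and a carbonyl group on the ring carbon between C3 and the ring oxygen. C7 is bonded to the ring oxygen. The other reactant is an alkene with a methyl group on C1 and a trifluoromethyl group on C4, the two groups trans across the C1-C4 double bond. The product is a bicyclic lactone in which C3 and C7 are bridgeheads linked by three two-atom bridges: the carbonyl carbon with the ring oxygen, C9-C6, and C1-C4. No bond breaks. C1-C4 drops to a single bond, C3-C9 drops to a single bond, C6-C7 drops to a single bond, and C9-C6 rises to a double bond. In the product, C1, C3, C4 and C7 are the four stereocentres of the drawing. The two levels differ in how the energy is computed, not in the structures: the geometries are those of B3LYP-D3(BJ)/def2-SVP; all energies are electronic energies in the gas phase; reaction energies are differences between the separate, relaxed molecules of the two sides. This step's reaction energy reads -27.3 kcal/mol at M06-2X/def2-TZVP and -31.0 kcal/mol at ωB97M-V/def2-TZVP; the shift is -3.7 kcal/mol. Within the class, over 317 counted steps, the shift has its median at -4.1 kcal/mol; -4.7 kcal/mol to -3.5 kcal/mol holds eight of ten; this step is among those counted and lies inside that span. For a further step of this class, the estimate of the reaction energy at ωB97M-V/def2-TZVP is the value at M06-2X/def2-TZVP less 4.1 kcal/mol, with a margin of 0.6 kcal/mol (how far that span reaches from its median); that margin is on the change of level alone. For this step the rule yields -27.3 kcal/mol less 4.1 kcal/mol, that is -31.4 kcal/mol, where ωB97M-V/def2-TZVP gives -31.0 kcal/mol; the difference, 0.4 kcal/mol, is inside the margin.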